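Drawn in full, the reaction is `C[C:9](=[CH2:5])[C:6](F)=[CH2:8].c1coc([CH:2]=[O:1])n1>>C[C:9]1=[C:6](F)[CH2:8][O:1][C@H:2](c2ncco2)[CH2:5]1`. The diene carries a methyl group on C9 and a fluorine on C6, its two inner carbons, while C5 and C8 are its methylene ends. The other partner is an aldehyde: C2 and O1 are the carbon and oxygen of the carbonyl group, and C2 carries a five-membered ring holding one nitrogen and one oxygen. The ring carbon attached to C2 lies between those two heteroatoms.

Two bonds form, C5-C2 and C8-O1. C2-O1 drops to a single bond, C5-C9 and C6-C8 each drop to a single bond, and C9-C6 rises to a double bond. The product contains a six-membered ring of C9, C6, C8, O1, C2 and C5, and its double bond carries the methyl group and the fluorine. The step drawn here, read from left to right, is a hetero-Diels-Alder reaction of a diene with a heterodienophile. The saddle point and the minima on both sides were optimised at B3LYP-D3(BJ)/def2-SVP, and every other level here is a single point on those geometries. At the saddle point the reacting atoms form a ring of six atoms, and the arrangement is exo.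

How high is the barrier at each level, and how far does the figure differ from the geometry's own level? Unless something else is named, an energy here is an electronic energy at B3LYP-D3(BJ)/def2-SVP in the gas phase and a barrier is counted from the separated molecules. The optimised saddle point has a barrier that comes to 20.5 kcal/mol in electronic energy above the separated molecules at B3LYP-D3(BJ)/def2-SVP in the gas phase. A first single point yields a barrier that comes to 24.5 kcal/mol in electronic energy above the separated molecules at M06-2X/6-311+G(d,p)//B3LYP-D3(BJ)/def2-SVP in the gas phase. A second one brings a barrier that comes to 18.5 kcal/mol in electronic energy above the separated molecules at PBE0-D3(BJ)/def2-SVP//B3LYP-D3(BJ)/def2-SVP in the gas phase. The third gives a barrier that comes to 20.8 kcal/mol in electronic energy above the separated molecules at PBE0-D3(BJ)/def2-TZVP//B3LYP-D3(BJ)/def2-SVP in the gas phase.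

Now the reaction energies, taken in the same order. The optimised minima give a reaction energy of -26.2 kcal/mol in electronic energy between the separate, relaxed molecules of the two sides at B3LYP-D3(BJ)/def2-SVP in the gas phase. The first single point yields a reaction energy of -28.6 kcal/mol in electronic energy between the separate, relaxed molecules of the two sides at M06-2X/6-311+G(d,p)//B3LYP-D3(BJ)/def2-SVP in the gas phase. The second brings a reaction energy of -35.3 kcal/mol in electronic energy between the separate, relaxed molecules of the two sides at PBE0-D3(BJ)/def2-SVP//B3LYP-D3(BJ)/def2-SVP in the gas phase. The third has a reaction energy of -29.4 kcal/mol in electronic energy between the separate, relaxed molecules of the two sides at PBE0-D3(BJ)/def2-TZVP//B3LYP-D3(BJ)/def2-SVP in the gas phase.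

What remains is the size of each shift in the barrier. For the first single point, in electronic energy in the gas phase, the change from B3LYP-D3(BJ)/def2-SVP to M06-2X/6-311+G(d,p)//B3LYP-D3(BJ)/def2-SVP raises the barrier, counted from the separated molecules, by 4.0 kcal/mol. For the second, in electronic energy in the gas phase, the change from B3LYP-D3(BJ)/def2-SVP to PBE0-D3(BJ)/def2-SVP//B3LYP-D3(BJ)/def2-SVP lowers the barrier, counted from the separated molecules, by 2.0 kcal/mol. For the third, in electronic energy in the gas phase, the change from B3LYP-D3(BJ)/def2-SVP to PBE0-D3(BJ)/def2-TZVP//B3LYP-D3(BJ)/def2-SVP moves the barrier, counted from the separated molecules, by 0.3 kcal/mol: the two values count as about the same.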